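On seeing `CCN(N)C(N)=O` beside the two fragments `C/C=N\N` and `NC=O`, the forecaster pictured a single event in which a hydride-like hydrogen would cross to the carbonyl carbon. The forecaster reasoned that the lone pair on nitrogen would build the new double bond to carbon meanwhile.

What do the drawn structures demand? In `C[CH2:7][N:4](N)[C:3](N)=O`, H7 sits on C7, C7 is bonded to N4, and N4 is bonded to the carbonyl carbon C3. The C7-H7 bond breaks, the N4-C3 bond breaks, and the C3-H7 bond forms. C7-N4 rises to a double bond. The reacting atoms C7, N4, C3 and H7 form a ring of four atoms at the transition state.

How costly would such a ring be? The forecaster thought that a hydrogen bridging two atoms separated by a third should pay heavily. It reasoned that the departing amide bond would carry partial double-bond character through its conjugation with the carbonyl group and the neighbouring amino nitrogen, and that this would add to the cost. The forecaster judged that the amino and methyl groups would help the developing products only slightly. The forecaster expected no roomier route to ease the climb.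

Where on the path should the saddle point lie? The forecaster expected the exchange of an amide bond for a double bond and a new bond to hydrogen to cost energy overall. It reasoned that the transition state should therefore look like the products, that the new bond to hydrogen would already be fairly short, and that the bond from nitrogen to the carbonyl carbon would be well stretched.

Now the geometry. The optimised saddle point has a single imaginary frequency of 1190i cm-1. The new bond appears there as C3-H7 measuring 1.29 Å at the transition state, against C3-H7 measuring 1.12 Å at the product end of the path. The blind forecast of 1.40 Å for C3-H7 at the transition state is 0.11 Å longer than the calculated value and counts as a hit.

How stretched is the amide bond? It starts as N4-C3 measuring 1.39 Å at the reactant end of the path and is found as N4-C3 measuring 1.66 Å at the transition state. On this distance, the forecast of 1.85 Å for N4-C3 is 0.19 Å longer than the calculated value.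

What does the climb cost? A convention comes in here: unless something else is named, an energy here is an electronic energy at ωB97M-V/def2-TZVP on geometries from B3LYP-D3(BJ)/def2-SVP in the gas phase, and a barrier is counted from the minimum at the reactant end of the path. The calculation arrives at a barrier in electronic energy above the minimum at the reactant end of the path at ωB97M-V/def2-TZVP//B3LYP-D3(BJ)/def2-SVP in the gas phase that comes to 90.8 kcal/mol. As to this height, the blind forecast of 68.0 kcal/mol for the barrier in electronic energy above the minimum at the reactant end of the path at ωB97M-V/def2-TZVP//B3LYP-D3(BJ)/def2-SVP in the gas phase lies 22.8 kcal/mol under the calculated value. The two ends of the path are separated by a 16.5 kcal/mol reaction energy in electronic energy between the minima at the two ends of the path at ωB97M-V/def2-TZVP//B3LYP-D3(BJ)/def2-SVP in the gas phase.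

How far have the bonds come at the top? For what follows, charges are IAO charges and bond orders are Wiberg bond orders in the IAO basis, at B3LYP-D3(BJ)/def2-SVP. In these terms C7-H7 has made 74% of its change in bond order at the transition state, and C3-H7 has made 64% of its change in bond order. For the amide bond, N4-C3 has made 42% of its change in bond order. Over all of them, the three forming and breaking bonds have made 60% of their change in bond order on average. The blind forecast that the transition state would be late does not hold: the transition state is central.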